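Which bonds have to be made and broken in `CC(C)/[CH:1]=[S+:8]/[O-:5].C=CC[CH:4]=[CH2:9]>>C=CC[C@H:4]1[O:5][S:8][C@@H:1](C(C)C)[CH2:9]1`? C1-C9 forms and O5-C4 forms, so a ring of five atoms closes through C1, C9, C4, O5 and S8. No bond is lost outright: C1-S8 drops to a single bond, and C9-C4 drops to a single bond. This path passes through the endo transition state.

As drawn, from left to right, this step is a 1,3-dipolar cycloaddition of a sulfine (a thiocarbonyl oxide) to an alkene. This sulfine has two forms, and this step starts from the one with the larger group on carbon across from the oxygen; its barrier and reaction energy count from that form alone.

Three things need pinning down before any height can be believed. How high is the saddle point? Which kind of energy is being quoted? From which zero is the height counted?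

A height needs its convention stated: what follows is electronic energy at ωB97M-V/def2-TZVP on geometries from B3LYP-D3(BJ)/def2-SVP in the gas phase, with each barrier counted from the separated molecules, wherever nothing else is named. The saddle point then comes with a barrier of 18.3 kcal/mol at ωB97M-V/def2-TZVP//B3LYP-D3(BJ)/def2-SVP in the gas phase, in electronic energy, above the separated molecules.

Is that bare figure enough for a molecule that vibrates? Zero-point energy is the vibrational energy that a molecule keeps even at absolute zero. With that term the calculation arrives at a barrier of 19.9 kcal/mol at ωB97M-V/def2-TZVP//B3LYP-D3(BJ)/def2-SVP in the gas phase, in electronic energy with zero-point energy, above the separated molecules.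

What happens on the way to enthalpy? At B3LYP-D3(BJ)/def2-SVP in the gas phase, enthalpy in place of electronic energy moves the barrier, counted from the separated molecules, by 0.8 kcal/mol: the two values count as about the same. The enthalpy figure itself comes out as a barrier of 19.1 kcal/mol at ωB97M-V/def2-TZVP//B3LYP-D3(BJ)/def2-SVP in the gas phase, in enthalpy, above the separated molecules.

Free energy is the next thing to ask about. The harmonic treatment brings a barrier of 32.6 kcal/mol at ωB97M-V/def2-TZVP//B3LYP-D3(BJ)/def2-SVP in the gas phase, in free energy (harmonic, 1 atm), above the separated molecules. Do the low modes need separate handling? Treated after Grimme, they give a barrier of 33.3 kcal/mol at ωB97M-V/def2-TZVP//B3LYP-D3(BJ)/def2-SVP in the gas phase, in free energy (low modes after Grimme, 1 atm), above the separated molecules.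

A sceptic also asks which standard state was assumed. On the molar one, the harmonic route gives a barrier of 30.7 kcal/mol at ωB97M-V/def2-TZVP//B3LYP-D3(BJ)/def2-SVP in the gas phase, in free energy (harmonic, 1 M), above the separated molecules. The route through the low modes then gives a barrier of 31.4 kcal/mol at ωB97M-V/def2-TZVP//B3LYP-D3(BJ)/def2-SVP in the gas phase, in free energy (low modes after Grimme, 1 M), above the separated molecules.

Every figure so far counts from the separated molecules. Yet the two partners also form a complex at the reactant end of the path, and that minimum is a starting point of its own. Counted from that complex, the saddle point carries a barrier of 22.3 kcal/mol at ωB97M-V/def2-TZVP//B3LYP-D3(BJ)/def2-SVP in the gas phase, in electronic energy, above the complex of the two partners. In free energy, the same complex gives a barrier of 26.2 kcal/mol at ωB97M-V/def2-TZVP//B3LYP-D3(BJ)/def2-SVP in the gas phase, in free energy (harmonic, 1 M), above the complex of the two partners. How far apart do the two zeros lie? Counted from the complex of the two partners the barrier in electronic energy at B3LYP-D3(BJ)/def2-SVP in the gas phase is 7.3 kcal/mol higher than counted from the separated molecules. The depth of the complex is no sharp number here: in a double-zeta basis close partners borrow each other's basis functions, and that lowers both the complex and the transition state by a few kcal/mol against the separated molecules.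

What remains is where the step leads. The path delivers a -32.9 kcal/mol reaction energy at ωB97M-V/def2-TZVP//B3LYP-D3(BJ)/def2-SVP in the gas phase, in electronic energy, between the minima at the two ends of the path. The geometry level shows a -38.9 kcal/mol reaction energy at B3LYP-D3(BJ)/def2-SVP in the gas phase, in electronic energy, between the minima at the two ends of the path.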